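In `Clc1cccc([C:2]([CH:6]=[C:4]=[O:10])=[O:9])c1.[CH:8]#[CH:3]>>Clc1cccc(-[c:2]2[cH:6][c:4](=[O:10])[cH:3][cH:8][o:9]2)c1`, a phenyl ring with chlorine in the meta position sits on the carbonyl carbon C2, whose oxygen is O9, and C2 is joined through C6, a carbon with one hydrogen, to the ketene carbon C4, which bears O10 and no hydrogen. The step drawn here, read from left to right, is a [4+2] cycloaddition of an alpha-oxoketene with an alkyne to a 4H-pyran-4-one. The partner, ethyne, has C8 and C3 joined by a triple bond, with one hydrogen on each and no substituent. Two bonds form: O9-C8 links the carbonyl oxygen to one end of the alkyne, and C4-C3 links the ketene carbon to the other end. C8-C3 drops to a double bond. O9-C2 drops to a single bond, and C6-C4 drops to a single bond. C2-C6 rises to a double bond. The product ring has six members, O9, C2, C6, C4, C3 and C8, with O10 as the exocyclic carbonyl oxygen on C4 and the chlorophenyl group on C2. A barrier is counted from the separated molecules; the level is B3LYP-D3(BJ)/def2-SVP throughout, and the kind of energy is electronic; every structure stays as optimised in the gas phase; a solvent model changes the energy alone. For this step a barrier of 14.6 kcal/mol in the gas phase stands beside one of 17.7 kcal/mol in a conductor-like polarizable continuum model of acetonitrile: a change of +3.1 kcal/mol. Taking the 277 counted steps of the class together, the barrier shifts by a median of +2.6 kcal/mol, in eight of ten steps by +1.4 kcal/mol to +3.3 kcal/mol; this step belongs to those counted and lies within that span. As for a further step of this class, add 2.6 kcal/mol to the value in the gas phase, and the result estimates that step's barrier in the conductor-like model of acetonitrile; the margin that goes with the estimate is 1.2 kcal/mol, the farthest that the span runs from its median; the margin is as wide as the shift scatters in the class and says nothing of a model's accuracy. Worked through for this step, 14.6 kcal/mol plus 2.6 kcal/mol equals 17.2 kcal/mol; the barrier computed in the conductor-like model of acetonitrile is 17.7 kcal/mol, a distance of 0.5 kcal/mol, inside the margin; the barrier in the gas phase, left as it is, lies 3.1 kcal/mol from the value computed in the conductor-like model of acetonitrile. On the same geometries the more reliable ωB97M-V/def2-TZVP gives this step a gas-phase barrier of 22.5 kcal/mol.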